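Let us put the step on the board and take our time with it: `C1CC[S:1]C1.N#Cc1ccc([C:7](=[O:2])[O:8][OH:4])cc1>>C1CC[S:1](=[O:4])C1.N#Cc1ccc([C:7]([OH:2])=[O:8])cc1`. The forecaster thought of the sulfur straight away: S1 should act as a strong nucleophile, and it should attack the outer peroxy oxygen O4. The step drawn here, read from left to right, is an oxidation of a sulfide or thiophene at sulfur by a peracid. Partner A is `C1CC[S:1]C1`, which bears S1, and partner B is `N#Cc1ccc([C:7](=[O:2])[O:8][OH:4])cc1`, which bears O2, O4, H4, C7 and O8.

We read the drawing slowly. S1 stands in a saturated five-membered ring with four carbons. In partner B the cyano group and C7 stand para to each other on the benzene ring. O4 is the outer peroxy oxygen and carries H4, O8 joins O4 to C7, and O2 is double-bonded to C7. Across the arrow, S1-O4 forms, H4-O2 forms, O4-H4 breaks and O4-O8 breaks. C7-O2 drops to a single bond, and O8-C7 rises to a double bond.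

The forecaster reasoned that H4 would migrate within the peracid from O4 to O2, so that the leaving fragment would depart as a neutral acid. The forecaster expected the cyano group to pull electron density out of the benzene ring and to weaken the oxygen-oxygen bond. It should also stabilise the carboxylate character developing on O2 and O8. The forecaster judged the step strongly exothermic, with a weak oxygen-oxygen bond traded for a strong sulfur-oxygen bond. From a strong nucleophile and an electron-poor peracid, the forecaster inferred a figure for the barrier above the complex of the two partners. The forecaster reasoned that such a step should have an early saddle point. The forecaster pictured H4 still essentially on O4 there, and it pictured the forming bond to O2 as still long.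

Now we turn to the calculation, and we begin at the heavy atoms. What is sulfur doing at the saddle point? The optimised structure shows S1-O4 measuring 2.23 Å at the transition state, against S1-O4 measuring 1.53 Å at the product end of the path. What about the peroxy link? It starts from O4-O8 measuring 1.42 Å at the reactant end of the path and stands at O4-O8 measuring 1.78 Å at the transition state.

Then we look at the hydrogen, where the question is how far it has travelled. The path begins with O4-H4 measuring 1.00 Å at the reactant end of the path, and the saddle point has O4-H4 measuring 1.00 Å at the transition state. The forecast of 1.02 Å for O4-H4 is 0.02 Å longer than the calculated value and counts as a hit. On the far side of H4, the product end of the path carries H4-O2 measuring 1.02 Å at the product end of the path, and the saddle point has H4-O2 measuring 1.74 Å at the transition state. The forecast of 1.60 Å for H4-O2 is 0.14 Å shorter than the calculated value.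

Lengths alone leave us wanting a yardstick for the bonds: by bond order is meant the Wiberg bond order in the IAO basis, by charge the IAO charge, at B3LYP-D3(BJ)/def2-SVP. Around O4 we find S1-O4 with a bond order of 0.40 at the transition state, O4-O8 with a bond order of 0.55 and O4-H4 with a bond order of 0.75. S1-O4 has covered 33% of the way to its product bond order, and O4-O8 has covered 43% of the way to its product bond order. H4-O2 has covered 17% of the way to its product bond order, and O4-H4 has covered -1% of the way to its product bond order. The four forming and breaking bonds have made 23% of their change in bond order on average. The blind forecast that the transition state would be early holds: the saddle point is early. As for the sequence, along the path H4-O2 lags behind S1-O4, and along the path O4-O8 changes before H4-O2.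

Let us step back and look at the two partners as wholes. The gap from the HOMO of partner A to the LUMO of partner B at B3LYP-D3(BJ)/def2-SVP, 2.9 eV, is smaller than the gap from the HOMO of partner B to the LUMO of partner A at B3LYP-D3(BJ)/def2-SVP, 9.1 eV. Across the pair, partner A has given up 0.40 e of charge at the transition state, and partner B has taken up 0.40 e of charge at the transition state.

That leaves the energies, so we write the convention on the board. What follows is electronic energy at ωB97M-V/def2-TZVP on geometries from B3LYP-D3(BJ)/def2-SVP in the gas phase wherever nothing else is named, with each barrier counted from the complex of the two partners. We take the cost of reshaping the two molecules next. The electronic distortion energy of partner B at B3LYP-D3(BJ)/def2-SVP in the gas phase, 21.3 kcal/mol, is larger than that of partner A, 0.5 kcal/mol. Against that cost stands an electronic interaction energy of -22.0 kcal/mol between the two distorted partners at the transition state at B3LYP-D3(BJ)/def2-SVP in the gas phase. The full step carries a -54.5 kcal/mol reaction energy in electronic energy between the minima at the two ends of the path at ωB97M-V/def2-TZVP//B3LYP-D3(BJ)/def2-SVP in the gas phase. For the crossing itself, the calculation has a barrier in electronic energy above the complex of the two partners at ωB97M-V/def2-TZVP//B3LYP-D3(BJ)/def2-SVP in the gas phase that comes to 17.5 kcal/mol. The blind forecast of 11.0 kcal/mol for the barrier in electronic energy above the complex of the two partners at ωB97M-V/def2-TZVP//B3LYP-D3(BJ)/def2-SVP in the gas phase lies 6.5 kcal/mol under the calculated value.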